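Before trusting any barrier, look at what is drawn. The reactant `O=C1C[N:3]=[CH:6]N1` is a ring of five atoms. C6 carries H6, is double-bonded to N3, and has the amide nitrogen of the ring as its other neighbour. That nitrogen is bonded to the carbonyl carbon. N3 is bonded on its other side to the methylene group, which leads back to the same carbonyl carbon. N3 itself bears no hydrogen.

In the product `O=C1C[NH+:3]=[C-:6]N1` the hydrogen has changed places. C6-H6 breaks and N3-H6 forms. As drawn, N3 now has a positive formal charge and C6 a negative one, and C6 is left with two neighbours, both nitrogen atoms of the ring. The whole step reads `O=C1C[N:3]=[CH:6]N1>>O=C1C[NH+:3]=[C-:6]N1`. H6 passes from one atom to the atom directly bonded to it, so at the saddle point the reacting atoms N3, C6 and H6 form a ring of three atoms.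

What has to be known next? How high is the saddle point above the reactant, and how does the answer depend on the level that is asked? A sceptic also wants to know where the geometries come from. The saddle point and the minima on both sides were optimised at B3LYP-D3(BJ)/def2-SVP in the gas phase; every other level is a single point on those structures. One convention must be fixed in advance: what follows is electronic energy at B3LYP-D3(BJ)/def2-SVP in the gas phase wherever nothing else is named, with each barrier counted from the minimum at the reactant end of the path.

How high is the climb, then, level by level? The calculation finds that, with the saddle point and the minima on both sides kept as optimised at B3LYP-D3(BJ)/def2-SVP, the barrier in electronic energy above the minimum at the reactant end of the path in the gas phase comes to 71.1 kcal/mol at B3LYP-D3(BJ)/def2-SVP, 71.0 kcal/mol at B3LYP/def2-SVP, 70.4 kcal/mol at M06-2X/def2-TZVP and 69.2 kcal/mol at ωB97M-V/def2-TZVP.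

And where does the path end, relative to its start? At the geometry's own level the product side shows a 22.0 kcal/mol reaction energy in electronic energy between the minima at the two ends of the path at B3LYP-D3(BJ)/def2-SVP in the gas phase. Next in the series stands a 22.0 kcal/mol reaction energy in electronic energy between the minima at the two ends of the path at B3LYP/def2-SVP//B3LYP-D3(BJ)/def2-SVP in the gas phase. The third level yields a 21.6 kcal/mol reaction energy in electronic energy between the minima at the two ends of the path at M06-2X/def2-TZVP//B3LYP-D3(BJ)/def2-SVP in the gas phase. From the fourth comes a 20.6 kcal/mol reaction energy in electronic energy between the minima at the two ends of the path at ωB97M-V/def2-TZVP//B3LYP-D3(BJ)/def2-SVP in the gas phase.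

What remains is the size of each shift of the barrier against the level of the geometry, taken in the same order. For the nearest relative by name, going from B3LYP-D3(BJ)/def2-SVP to B3LYP/def2-SVP//B3LYP-D3(BJ)/def2-SVP, in electronic energy in the gas phase, moves the barrier, counted from the minimum at the reactant end of the path, by 0.1 kcal/mol, which counts as about the same. For the next one, going from B3LYP-D3(BJ)/def2-SVP to M06-2X/def2-TZVP//B3LYP-D3(BJ)/def2-SVP, in electronic energy in the gas phase, moves the barrier, counted from the minimum at the reactant end of the path, by 0.7 kcal/mol, which counts as about the same. For the remaining one, going from B3LYP-D3(BJ)/def2-SVP to ωB97M-V/def2-TZVP//B3LYP-D3(BJ)/def2-SVP, in electronic energy in the gas phase, lowers the barrier, counted from the minimum at the reactant end of the path, by 1.8 kcal/mol.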